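The forecaster had before it the two drawn structures, the list of bonds that change, the method and the medium, and nothing of the calculation itself: no energy, no geometry, no bond order. The reactant is `[H]/[O+]=[CH:5]\[C:3](=[CH2:9])[N:4]([CH2-:6])[NH2:8]` and the product is `O[CH:5]([C:3](=[CH2:9])[N:4]=[CH2:6])[NH2:8]`. As drawn, C5 belongs to a protonated carbonyl group and carries a formal positive charge on its oxygen neighbour, while C6 is a methylene carbon with a formal negative charge, bonded to N4. The amino nitrogen N8 is attached to N4 in the reactant and to C5 in the product, and C3 stands between N4 and C5. Hence C5-N8 forms and N8-N4 breaks, and the drawn product is neutral, with a hydroxyl group and an amino group on C5.

The forecaster reasoned that the protonated carbonyl carbon should be a very strong electrophile that would pull on the lone pair of the amino nitrogen. It reasoned that the carbanion next to N4 would push electron density toward that nitrogen and should thereby help to expel the amino group. The forecaster thought that both effects would work in the same direction, so the barrier was expected to be low. It argued that the cyclic arrangement of the migrating group and the turning of the amino nitrogen toward its new partner would keep that barrier from vanishing. The forecaster judged that a charge-separated reactant going to a neutral product should give a transition state that would look like the reactant. The new bond to carbon was therefore expected to be still long at the saddle point, and the bond between the two nitrogens was expected to be stretched but short of cleavage.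

The geometry comes before any energy. The optimised saddle point, identified by a single imaginary frequency of 413i cm-1, has C5-N8 at 1.86 Å at the transition state, against C5-N8 at 1.44 Å at the product end of the path. For this contact, the blind forecast of 2.05 Å for C5-N8 at the transition state was 0.19 Å too long. The other bond of the migration starts with N8-N4 at 1.41 Å at the reactant end of the path, and the saddle point shows N8-N4 at 1.43 Å at the transition state. The forecast of 1.75 Å for N8-N4 was 0.32 Å too long.

The motion across the saddle can be divided between these two bonds: of the stretching of the two forming and breaking bonds in the imaginary mode, C5-N8 makes up 92%, and of the stretching of the two forming and breaking bonds in the imaginary mode, N8-N4 makes up 8%.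

How far each bond has come is a matter of bond orders, and here charges are IAO charges and bond orders are Wiberg bond orders in the IAO basis, at B3LYP-D3(BJ)/def2-SVP. The calculation finds a C5-N8 bond order of 0.55 at the transition state and an N8-N4 bond order of 0.95. C5-N8 has covered 51% of the way to its product bond order, whereas N8-N4 has covered 7% of the way to its product bond order. In the same structure the two forming and breaking bonds have made 29% of their change in bond order on average. On the position of the saddle point along the path, the blind forecast that the transition state would be early holds: the saddle point is early.

What remains is the height of the saddle point. For the energies, the level is ωB97M-V/def2-TZVP//B3LYP-D3(BJ)/def2-SVP in the gas phase and the energies are given in electronic energy, unless something else is named; a barrier is counted from the minimum at the reactant end of the path. The step between the two minima has a -81.8 kcal/mol reaction energy in electronic energy between the minima at the two ends of the path at ωB97M-V/def2-TZVP//B3LYP-D3(BJ)/def2-SVP in the gas phase. The climb to the saddle point comes out as a barrier of 24.0 kcal/mol in electronic energy above the minimum at the reactant end of the path at ωB97M-V/def2-TZVP//B3LYP-D3(BJ)/def2-SVP in the gas phase. Set against this value, the blind forecast of 12.0 kcal/mol for the barrier in electronic energy above the minimum at the reactant end of the path at ωB97M-V/def2-TZVP//B3LYP-D3(BJ)/def2-SVP in the gas phase was 12.0 kcal/mol too low.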